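`C/[CH:8]=[CH:1]/Br.Fc1c(F)c(F)c([C:9](=[O:6])[O:10][OH:7])c(F)c1F`

Start with the alkene: C8 carries a methyl group, C1 carries a bromine, and the two groups are drawn trans across the double bond. The partner is a peracid. Its carbon C9 is bonded to a benzene ring with five fluorines, to the carbonyl oxygen O6 and to the peroxide chain of O10, O7 and H7. The step as drawn is `C/[CH:8]=[CH:1]/Br.Fc1c(F)c(F)c([C:9](=[O:6])[O:10][OH:7])c(F)c1F>>C[C@@H:8]1[C@@H:1](Br)[O:7]1.Fc1c(F)c(F)c([C:9]([OH:6])=[O:10])c(F)c1F`.

The step drawn here, read from left to right, is an epoxidation of an alkene by a peracid (the Prilezhaev reaction).

Reading the two sides against each other, C8-O7 and C1-O7 form, while O7-O10 and O7-H7 break, and H7-O6 forms. C8-C1 drops to a single bond. O10-C9 rises to a double bond, and C9-O6 drops to a single bond.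

From these structures one would expect the methyl group on C8 to help the attack weakly. The forecaster reasoned that the bromine on C1 would pull electron density out of the double bond and make the alkene a poorer nucleophile. It reasoned that the five fluorines would make O7 more electrophilic and bring the barrier back down. The forecaster judged that the bromine and the fluorines would roughly offset each other. For the overall energy the forecaster reasoned that losing a weak peroxide bond and a pi bond while gaining two strong carbon-oxygen bonds and a strong carbonyl (mistakenly counted as a gain, since the peracid's carbonyl double bond only shifts from O6 to O10) would make the step exothermic. It expected the new ring and the halogen on it to temper that release.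

Here the level is ωB97M-V/def2-TZVP//B3LYP-D3(BJ)/def2-SVP in the gas phase, energies are told in electronic energy and a barrier is measured from the separated molecules, save where something else is named. The step has to clear a barrier of 22.9 kcal/mol at ωB97M-V/def2-TZVP//B3LYP-D3(BJ)/def2-SVP in the gas phase, in electronic energy, above the separated molecules. The blind forecast of 15.0 kcal/mol for the barrier in electronic energy above the separated molecules at ωB97M-V/def2-TZVP//B3LYP-D3(BJ)/def2-SVP in the gas phase came out 7.9 kcal/mol too low.

The same saddle point also carries a barrier of 27.3 kcal/mol at ωB97M-V/def2-TZVP//B3LYP-D3(BJ)/def2-SVP in the gas phase, in electronic energy, above the complex of the two partners. The level of the geometries has its own gap between the two zeros. Counted from the complex of the two partners the barrier in electronic energy at B3LYP-D3(BJ)/def2-SVP in the gas phase is 6.6 kcal/mol higher than counted from the separated molecules. The depth of the complex is no sharp number here: in a double-zeta basis close partners borrow each other's basis functions, and that lowers both the complex and the transition state by a few kcal/mol against the separated molecules.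

Level of theory comes next. Level after level on the same structures (the saddle point and the minima on both sides, from B3LYP-D3(BJ)/def2-SVP), the barrier in electronic energy above the separated molecules in the gas phase reads 11.6 kcal/mol at B3LYP-D3(BJ)/def2-SVP, 16.2 kcal/mol at PBE0-D3(BJ)/def2-TZVP, 21.7 kcal/mol at ωB97X-D/def2-SVP, 22.5 kcal/mol at ωB97X-D/def2-TZVP and 22.9 kcal/mol at ωB97M-V/def2-TZVP. In electronic energy in the gas phase, the change from B3LYP-D3(BJ)/def2-SVP to PBE0-D3(BJ)/def2-TZVP//B3LYP-D3(BJ)/def2-SVP raises the barrier, counted from the separated molecules, by 4.6 kcal/mol. Next, in electronic energy in the gas phase, the change from B3LYP-D3(BJ)/def2-SVP to ωB97X-D/def2-SVP//B3LYP-D3(BJ)/def2-SVP raises the barrier, counted from the separated molecules, by 10.1 kcal/mol. Likewise, in electronic energy in the gas phase, the change from B3LYP-D3(BJ)/def2-SVP to ωB97X-D/def2-TZVP//B3LYP-D3(BJ)/def2-SVP raises the barrier, counted from the separated molecules, by 10.9 kcal/mol.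

The continuum solvents come last. Going from the gas phase to a conductor-like polarizable continuum model of acetonitrile at B3LYP-D3(BJ)/def2-SVP, in electronic energy, lowers the barrier, counted from the separated molecules, by 1.8 kcal/mol, and going from the gas phase to the SMD (solvation model based on density) continuum model of acetonitrile at B3LYP-D3(BJ)/def2-SVP, in electronic energy, lowers the barrier, counted from the separated molecules, by 1.1 kcal/mol. Going from the gas phase to a conductor-like polarizable continuum model of toluene at B3LYP-D3(BJ)/def2-SVP, in electronic energy, moves the barrier, counted from the separated molecules, by 0.9 kcal/mol: the two values count as about the same. Similarly, going from the gas phase to the SMD (solvation model based on density) continuum model of toluene at B3LYP-D3(BJ)/def2-SVP, in electronic energy, moves the barrier, counted from the separated molecules, by 0.3 kcal/mol: the two values count as about the same.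

The path ends with a -57.1 kcal/mol reaction energy at ωB97M-V/def2-TZVP//B3LYP-D3(BJ)/def2-SVP in the gas phase, in electronic energy, between the minima at the two ends of the path. The geometry's own level gives a -56.9 kcal/mol reaction energy at B3LYP-D3(BJ)/def2-SVP in the gas phase, in electronic energy, between the minima at the two ends of the path. The calculation also has a -52.8 kcal/mol reaction energy at ωB97M-V/def2-TZVP//B3LYP-D3(BJ)/def2-SVP in the gas phase, in electronic energy, between the separate, relaxed molecules of the two sides. Concerning the reaction energy, the blind forecast of -50.0 kcal/mol for the reaction energy in electronic energy between the separate, relaxed molecules of the two sides at ωB97M-V/def2-TZVP//B3LYP-D3(BJ)/def2-SVP in the gas phase came out 2.8 kcal/mol too high.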